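Notes to self: a diazo molecule and an alkene, four rival paths.

All four paths start from the same two molecules, `C[CH:2]=[N+:4]=[N-:1]` and `CC/[CH:3]=[CH:5]/C`. What differs is how the two join and which stereo marks the product carries. Labels, to keep them straight. In the diazo molecule C2 is the carbon and bears a methyl group, N4 is the middle nitrogen with the formal plus charge, and N1 is the end nitrogen with the formal minus charge. In the alkene, C3 bears the ethyl group and C5 bears the methyl group. C2 and N1 are the two ends that have to meet the two alkene carbons, and two bonds form on every path. That leaves two pairings.

Pairing one joins C2 to C3 and N1 to C5. Path 4 is drawn like this: `C[CH:2]=[N+:4]=[N-:1].CC/[CH:3]=[CH:5]/C>>CC[C@@H:3]1[C@@H:2](C)[N:4]=[N:1][C@H:5]1C`. Its product `CC[C@H:3]1[C@H:5](C)[N:1]=[N:4][C@@H:2]1C` is a ring of five atoms, running C2, C3, C5, N1, N4. Path 3 forms the same two bonds, C2-C3 and N1-C5, and ends at `CC[CH:3]1[C@H:2](C)[N:4]=[N:1][C@H:5]1C`. The two products carry different stereo marks as drawn, and C3 stands unmarked in the product of path 3.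

Pairing two joins C2 to C5 and N1 to C3. Path 2 is drawn as `C[CH:2]=[N+:4]=[N-:1].CC/[CH:3]=[CH:5]/C>>CC[C@H:3]1[N:1]=[N:4][C@@H:2](C)[C@@H:5]1C`, with C2-C5 and N1-C3 as the new bonds. The ring now runs C2, C5, C3, N1, N4, and the ethyl-bearing C3 is bonded to N1. Path 1 forms these two bonds as well and ends at `CC[C@@H:3]1[N:1]=[N:4][C@@H:2](C)[C@H:5]1C`. Set against the product of path 2, it has the opposite stereo marks at C3 and C5 as drawn.

On all four paths C2-N4 drops to a single bond, and the bond between C3 and C5 drops to a single bond too.

One convention for what comes next: charges are IAO charges and bond orders are Wiberg bond orders in the IAO basis, at B3LYP-D3(BJ)/def2-SVP. Open questions: how long are the new bonds at each transition state, how high is each barrier, and how far has each path come at its saddle point?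

Start with the geometries. On every path the reacting atoms form a ring of five atoms at the transition state. For the first pairing, the optimised structure of path 4 has C2-C3 at 2.25 Å and N1-C5 at 2.31 Å at the transition state of path 4. Its partner in that pairing shows C2-C3 at 2.28 Å and N1-C5 at 2.27 Å at the transition state of path 3. Over to the second pairing, where the calculation locates C2-C5 at 2.25 Å and N1-C3 at 2.30 Å at the transition state of path 2. Its stereo partner comes with C2-C5 at 2.29 Å and N1-C3 at 2.27 Å at the transition state of path 1.

Now the energies, and the convention for them: the setting, unless another is named: electronic energy, ωB97M-V/def2-TZVP//B3LYP-D3(BJ)/def2-SVP, the gas phase, with a barrier measured from the separated molecules. How high is each barrier?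

In rising order of the barrier in electronic energy above the separated molecules at ωB97M-V/def2-TZVP//B3LYP-D3(BJ)/def2-SVP in the gas phase: path 4, 16.0 kcal/mol, and path 2, 16.1 kcal/mol, and path 3, 16.8 kcal/mol, and path 1, 16.9 kcal/mol, about the same. Now the two paths with different pairings, path 4 and path 2, side by side: the barrier in electronic energy above the separated molecules at ωB97M-V/def2-TZVP//B3LYP-D3(BJ)/def2-SVP in the gas phase of path 4 and that of path 2 lie 0.1 kcal/mol apart, which counts as about the same. On a verdict between these two, path 4 and path 2 lie too close to name a winner. Next, path 4 against path 1: the barrier in electronic energy above the separated molecules at ωB97M-V/def2-TZVP//B3LYP-D3(BJ)/def2-SVP in the gas phase of path 4 and that of path 1 lie 0.9 kcal/mol apart, which counts as about the same. And path 4 against path 3, its stereo partner: the barrier in electronic energy above the separated molecules at ωB97M-V/def2-TZVP//B3LYP-D3(BJ)/def2-SVP in the gas phase of path 3 and that of path 4 lie 0.8 kcal/mol apart, which counts as about the same. The whole set spans a range of 0.9 kcal/mol between the lowest and the highest value of the barrier in electronic energy above the separated molecules at ωB97M-V/def2-TZVP//B3LYP-D3(BJ)/def2-SVP in the gas phase in the series.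

What about the transition states themselves? How far along are they on the way to the ring? The transition state is early in all four paths. Is one new bond further along on path 1? C2-C5 and N1-C3 are about equally far along at the transition state of path 1. The same question for path 3: at the transition state of path 3, C2-C3 and N1-C5 are about equally far along.

Now the ring products against the starting pair. For the first pairing the calculation has a reaction energy on path 4 of -42.0 kcal/mol in electronic energy between the separate, relaxed molecules of the two sides at ωB97M-V/def2-TZVP//B3LYP-D3(BJ)/def2-SVP in the gas phase. Beside it stands a reaction energy on path 3 of -40.9 kcal/mol in electronic energy between the separate, relaxed molecules of the two sides at ωB97M-V/def2-TZVP//B3LYP-D3(BJ)/def2-SVP in the gas phase. For the second pairing, next comes a reaction energy on path 2 of -42.3 kcal/mol in electronic energy between the separate, relaxed molecules of the two sides at ωB97M-V/def2-TZVP//B3LYP-D3(BJ)/def2-SVP in the gas phase. Then comes a reaction energy on path 1 of -41.0 kcal/mol in electronic energy between the separate, relaxed molecules of the two sides at ωB97M-V/def2-TZVP//B3LYP-D3(BJ)/def2-SVP in the gas phase.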